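The question is how far along its path the saddle point of the step `C[C:7](=[O:4])[C@@H:1](c1ccncc1)[SiH:9](C)C>>C/[C:7]([O:4][SiH:9](C)C)=[CH:1]\c1ccncc1` lies, and where that places it among the steps of its class.

Si9-O4 has to be made and Si9-C1 has to be broken. The step drawn here, read from left to right, is a 1,3-shift of a silyl group from carbon to oxygen.

The reactant, `C[C:7](=[O:4])[C@@H:1](c1ccncc1)[SiH:9](C)C`, is a ketone. C7 is the carbonyl carbon: it is double-bonded to O4, carries a methyl group, and has its third neighbour in C1. C1 is a stereocentre as drawn, and it bears four different groups: one hydrogen, the carbonyl carbon C7, the silicon Si9, and a pyridine ring joined through the ring carbon para to the nitrogen. Si9 belongs to a dimethylsilyl group: besides C1, its neighbours are two methyl carbons and one hydrogen. The reacting atoms thus make up a chain that runs from Si9 through C1 and C7 to O4, with the silicon at one end and the carbonyl oxygen at the other.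

The product, `C/[C:7](=[CH:1]\c1ccncc1)[O:4][SiH:9](C)C`, is a silyl enol ether. Si9 stands on O4 and still carries its two methyl groups and its hydrogen. O4 is now bonded to two atoms, C7 and Si9. C7 still bears its methyl group, and C1 still bears its hydrogen and its pyridine ring. C1 has three neighbours in the product, and it is no longer a stereocentre.

In terms of bonds, one bond forms and one breaks in this step. Si9-O4 is the new bond, and Si9-C1 is lost. Between the two ends of the chain, C1-C7 rises to a double bond and C7-O4 drops to a single bond. The pyridine ring, the methyl group on C7 and the two methyl groups on Si9 stand in the same places on both sides of the arrow, and so does the hydrogen on Si9.

Counted from the minimum at the reactant end of the path, the energies are electronic, at B3LYP-D3(BJ)/def2-SVP in the gas phase; how far a bond has come is measured by the share made of its change in Wiberg bond order from end to end of the path. The step has a barrier of 27.6 kcal/mol and a reaction energy of -10.9 kcal/mol. At the saddle point Si9-O4 measures 1.99 Å (bond order 0.40) and Si9-C1 measures 2.29 Å (bond order 0.35). 55%: so far, on the mean, the two forming and breaking bonds have come at the saddle point; over 56 steps of the class, computed alike, the median is 54%, and the middle eight tenths run from 52% to 55%: this step lies at the upper edge of that span, within a point of its end. These steps split at their median reaction energy, -7.7 kcal/mol: the more downhill half has its saddle points at a median of 54%, the other half at 54%: within a point of each other: in this class the two halves do not part; this step is of the more downhill half. Taken class by class, 116 classes computed alike: the classes' saddle points lie at a median of 27% in the third with the most downhill median reaction energies (-107.7 kcal/mol to -31.9 kcal/mol), 40% in the middle third, 51% in the third at the uphill end (-6.0 kcal/mol to +37.8 kcal/mol); this step's class, at -7.7 kcal/mol, belongs to the middle third; for related steps textbooks know this direction, the more downhill the earlier the saddle point, as the Hammond postulate. In this step's class the bonds have come within 2 points of the class's median in eight of ten or more of the steps: so much to allow for on a next step of the class.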